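For the fragmentation `C[N:7](N)[CH2:1][N:3](N)[CH2:2]N>>N[N:3]=[CH2:1].C[N:7](N)[CH2:2]N`, how high is the barrier above the reactant, and where between reactant and products does the transition state lie? The convention for the answer is given next. The RGD1 data set reports no path followed from this saddle point at a DFT level; it assigned the saddle point to this reaction with a trained classifier. The saddle point and the energies are the set's: electronic energies at B3LYP-D3/TZVP in the gas phase, each side as the set optimised it, each molecule on its own. Ours, at B3LYP-D3(BJ)/def2-SVP on the set's geometries, are the bond orders (Wiberg, IAO basis) and the IAO charges.

The solution begins with the drawn structures. In the reactant, N7 carries a methyl group and an amino group and is bonded to the methylene C1. C1 is bonded to N3, which bears an amino group of its own and the aminomethyl carbon C2. In the products, C2 sits on N7, while C1 and N3 remain as a hydrazone fragment. So C2-N7 forms, C2-N3 breaks and C1-N7 breaks, and C1-N3 rises to a double bond. The four reacting atoms C1, N3, C2 and N7 make up a ring of four atoms at the transition state.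

What does the migrating carbon look like at the saddle point? The optimised structure shows 2.54 Å for C2-N7 and 2.77 Å for C2-N3 and 1.56 Å for C1-N7 at the transition state. How do the two breaking bonds compare in bond order? Here the bond order of C2-N3 at the transition state, 0.21, is smaller than that of C1-N7, 0.84. How large is each bond's share of its change? On the breaking bonds, C2-N3 has made 79% of its change in bond order at the transition state, and C1-N7 has made 15% of its change in bond order. For the forming bond, C2-N7 has made 15% of its change in bond order. Is the change evenly spread over the bonds? The computed measure is a synchronicity of 0.41 at the transition state.

Where does that place the saddle point overall? In the calculation, the three forming and breaking bonds have made 36% of their change in bond order on average at the transition state, and the saddle point is early.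

How high is the climb? The data set reports a barrier above the reactant that comes to 60.8 kcal/mol. For the two products it has a reaction energy that comes to 11.3 kcal/mol. The way back faces a reverse barrier of 49.5 kcal/mol above the separate products.

Answer: a barrier of 60.8 kcal/mol above the reactant at B3LYP-D3/TZVP; an early transition state.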